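The nitrone `COC(=O)C[N+:6](=[CH2:5])[O-:3]` has a bare methylene end at C5, joined by a double bond to N6, which bears a formal positive charge. N6 also carries O3, with its formal negative charge, and a methylene arm that ends in the ester group. The alkyne `c1coc([C:7]#[CH:8])n1` has two unlike ends: C7 bears the oxazole ring, and the terminal carbon C8 bears only hydrogen. Two new bonds must close a ring of five atoms that holds N6 and O3 side by side, and C5-N6 drops to a single bond while C7-C8 drops from a triple to a double bond. The ends of the alkyne can meet the ends of the nitrone in two ways. The substituted carbon at oxygen path forms C5-C8 and O3-C7 and gives `COC(=O)C[N:6]1[CH2:5][CH:8]=[C:7](c2ncco2)[O:3]1`, with the oxazole ring on the ring carbon attached to O3. The substituted carbon at carbon path forms C5-C7 and O3-C8 and gives `COC(=O)C[N:6]1[CH2:5][C:7](c2ncco2)=[CH:8][O:3]1`, with the oxazole ring on the ring carbon attached to C5.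

The forecaster reasoned that the terminal carbon C8 would be the better acceptor and, mistakenly, that C5 would carry the largest occupied-orbital coefficient of the nitrone (which in fact lies on the oxygen, O3). It argued that this pairing should link C5 to C8 and O3 to C7. The oxazole ring should also stabilise positive character developing at C7 when the oxygen end bonds there. On that mistaken view of the nitrone, the opposite path would force the oxygen onto the poorer partner C8, though as the better acceptor C8 is probably the oxygen's better partner. The forecaster expected that the substituted carbon at oxygen path would have the lower barrier. It expected a gap of a definite size between the two barriers.

Here the level is ωB97M-V/def2-TZVP//B3LYP-D3(BJ)/def2-SVP in the gas phase, energies are told in electronic energy and a barrier is measured from the separated molecules, save where something else is named. The blind forecast that the substituted carbon at oxygen path would have the lower barrier does not hold: the barrier in electronic energy above the separated molecules at ωB97M-V/def2-TZVP//B3LYP-D3(BJ)/def2-SVP in the gas phase on the substituted carbon at carbon path, 7.3 kcal/mol, is lower than that on the substituted carbon at oxygen path, 9.0 kcal/mol. As for the size of the gap, the blind forecast of 2.5 kcal/mol for the gap by which the substituted carbon at oxygen path would lie below the other, both barriers taken in electronic energy above the separated molecules at ωB97M-V/def2-TZVP//B3LYP-D3(BJ)/def2-SVP in the gas phase, came out 4.2 kcal/mol too large.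

The next question is how far the new bonds have come at each saddle point. Bond orders are Wiberg bond orders in the IAO basis, at B3LYP-D3(BJ)/def2-SVP. At both transition states the reacting atoms form a ring of five atoms. C5-C8 has covered 36% of the way to its product bond order at the transition state of the substituted carbon at oxygen path, and O3-C7 has covered 21% of the way to its product bond order. Put in terms of sequence, at the transition state of the substituted carbon at oxygen path, O3-C7 is less advanced than C5-C8. The same question now goes to the other pair of forming bonds. C5-C7 has covered 28% of the way to its product bond order at the transition state of the substituted carbon at carbon path, and O3-C8 has covered 30% of the way to its product bond order. For this pair, at the transition state of the substituted carbon at carbon path, O3-C8 and C5-C7 are about equally far along.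

With both barriers in hand, the substituted carbon at carbon path is favoured over the substituted carbon at oxygen path, of the paths computed, and the barrier in electronic energy above the separated molecules at ωB97M-V/def2-TZVP//B3LYP-D3(BJ)/def2-SVP in the gas phase of the substituted carbon at carbon path lies 1.7 kcal/mol below that of the substituted carbon at oxygen path.

What sets the two transition states apart? Position along the path comes first: the transition state is early in both paths. For the overall progress of bond formation, the mean share of their change in bond order that the two forming bonds have made at the transition state of the substituted carbon at oxygen path, 29%, and that at the transition state of the substituted carbon at carbon path, 29%, are about the same. The balance between the two forming bonds is the next point, and there the synchronicity at the transition state of the substituted carbon at carbon path, 0.98, is larger than that at the transition state of the substituted carbon at oxygen path, 0.73.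

The two products are isomers, each with its own energy. The reaction energy in electronic energy between the separate, relaxed molecules of the two sides at ωB97M-V/def2-TZVP//B3LYP-D3(BJ)/def2-SVP in the gas phase on the substituted carbon at carbon path, -59.3 kcal/mol, is lower than that on the substituted carbon at oxygen path, -56.3 kcal/mol.

The levels tried divide on this verdict, and the gap quoted above belongs to the level that its sentence names. The barrier in electronic energy above the separated molecules at B3LYP-D3(BJ)/def2-SVP in the gas phase on the substituted carbon at oxygen path, 1.7 kcal/mol, and that on the substituted carbon at carbon path, 1.3 kcal/mol, are about the same.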